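Where on the path of `CC[C:5]#[N+:6][N-:4]C.C[C@H](C(F)(F)F)[CH:3]=[O:2]>>CC[C:5]1=[N:6][N:4](C)[C@H:3]([C@H](C)C(F)(F)F)[O:2]1` does the saddle point stand, and how high is it?

As drawn, from left to right, this step is a 1,3-dipolar cycloaddition of a nitrile imine to a carbonyl group.

Partner A is `CC[C:5]#[N+:6][N-:4]C`, which bears N4, C5 and N6, and partner B is `C[C@@H]([CH:3]=[O:2])C(F)(F)F`, which bears O2 and C3. On partner A, C5 carries the ethyl group and a triple bond to N6; N6 carries the formal positive charge, and N4, joined to N6, carries the methyl group and the formal negative charge. On partner B, C3 is the carbonyl carbon, double-bonded to O2, and the neighbouring carbon bears a methyl group and the trifluoromethyl group. The product is `CC[C:5]1=[N:6][N:4](C)[C@H:3]([C@H](C)C(F)(F)F)[O:2]1`, which holds a ring of five atoms. Two bonds form, C5-O2 and N4-C3, while O2-C3 drops to a single bond and C5-N6 drops to a double bond.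

By bond order is meant the Wiberg bond order in the IAO basis, by charge the IAO charge, at B3LYP-D3(BJ)/def2-SVP. Three questions stand open: how long are the forming bonds at the saddle point, how far has each come, and which partner gives electrons?

The optimised saddle point has C5-O2 at 2.21 Å and N4-C3 at 2.09 Å at the transition state. Beside these stand a C5-O2 distance of 1.37 Å at the product end of the path and an N4-C3 distance of 1.47 Å. Turning to bond orders at the saddle point, the bond order of C5-O2 at the transition state, 0.18, is smaller than that of N4-C3, 0.36. Elsewhere in the ring stand C5-N6 with a bond order of 2.23 at the transition state, O2-C3 with a bond order of 1.60 and N6-N4 with a bond order of 1.30. In terms of progress, C5-O2 has made 17% of its change in bond order, and N4-C3 has made 33% of its change in bond order. On average the two forming bonds stand at 25% of their change in bond order, and the saddle point is early. Does the change come in one stage or in two? Along the path the bonds change in one stage, with a synchronicity of 0.68 at the transition state. As for the electrons, partner A has given up 0.24 e of charge at the transition state, and partner B has taken up 0.24 e of charge at the transition state.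

Now the energies: what follows is electronic energy with zero-point energy at ωB97M-V/def2-TZVP on geometries from B3LYP-D3(BJ)/def2-SVP in the gas phase, with each barrier counted from the complex of the two partners, wherever nothing else is named. What does it cost to bend each partner into shape? The electronic distortion energy of partner A at B3LYP-D3(BJ)/def2-SVP in the gas phase, 15.7 kcal/mol, is larger than that of partner B, 8.8 kcal/mol. Set against that cost is an electronic interaction energy of -30.7 kcal/mol between the two distorted partners at the transition state at B3LYP-D3(BJ)/def2-SVP in the gas phase.

How high, then, is the saddle point? The calculation gives a 5.0 kcal/mol barrier above the complex of the two partners, in electronic energy with zero-point energy at ωB97M-V/def2-TZVP//B3LYP-D3(BJ)/def2-SVP in the gas phase. Where does the step end? The path closes with a reaction energy of -50.8 kcal/mol between the minima at the two ends of the path, in electronic energy with zero-point energy at ωB97M-V/def2-TZVP//B3LYP-D3(BJ)/def2-SVP in the gas phase.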